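Bonds to make and break in `[CH:8]#[N+:9][CH2-:5].CO/[CH:2]=[CH:3]/C>>CO[C@H:2]1[CH:8]=[N:9][CH2:5][C@@H:3]1C`: C8-C2 forms, C5-C3 forms, and C2-C3 drops to a single bond, with nothing severed outright.

Now the partners, one at a time. The three-atom partner is `[CH:8]#[N+:9][CH2-:5]`, a chain of C8, N9 and C5. C8 is the terminal carbon; it carries one hydrogen and is triple-bonded to N9 as drawn. N9 carries the formal plus charge. C5 is a methylene end with the formal minus charge. So both ends of this chain are carbons, and nitrogen stands in the middle.

The other partner is `C/[CH:3]=[CH:2]/OC`, an alkene with its methyl and methoxy groups drawn trans. C2 carries the methoxy group and one hydrogen. C3 carries the methyl group and one hydrogen.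

Pairing the ends, note to self: the methoxy carbon C2 meets the hydrogen-bearing terminal carbon C8, and the methyl carbon C3 meets the methylene end C5. Three atoms from one partner and two from the other close a five-membered ring, and that ring is the product `CO[C@H]1C=NC[C@@H]1C`.

Walk round it once so I get the connectivity right next time I read this: C2 with its methoxy group, C8, N9, C5, then C3 with its methyl group, and back to C2. C8 and N9, triple-bonded in the partner, stand double-bonded in the product, and this is the one double bond in the ring. C5 is a methylene group between N9 and C3. C2 and C3 are both stereocentres, each with one hydrogen. The product is drawn with no formal charge on any atom. Nothing leaves: every atom of both partners ends up in the ring or on it.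

What remains to ask is how high the pass to this ring is.

No structure was relaxed in a solvent: each number there rests on single points at the gas-phase geometries and is set against the gas phase; energies are electronic, at B3LYP-D3(BJ)/def2-SVP, the barrier counted from the complex of the two partners; 0.5 kcal/mol or less counts as about the same. The calculation finds a barrier of 14.3 kcal/mol in the gas phase. In the conductor-like model acetonitrile raises the barrier by 1.2 kcal/mol and toluene raises it by 0.7 kcal/mol. In SMD acetonitrile raises the barrier by 1.3 kcal/mol and toluene raises it by 0.7 kcal/mol. For each solvent the two continuum models, the conductor-like one and SMD, give barriers within 0.5 kcal/mol of each other. Charges are IAO charges. The labelled atoms are C2 and C3 of the alkene and C8, N9 and C5 of the three-atom partner, and at them C8-C2 and C5-C3 form and C2-C3 drops to a single bond. Signs aside, the labelled atoms bear 0.11 e less charge at the transition state than at the reactant end of the path. In every 100 of the 7,221 steps computed alike whose labelled atoms bear over 0.10 e less charge, signs aside, at the transition state, acetonitrile in the conductor-like model lowers the barrier in 31, raises it in 32 and leaves it about the same in 37: this step belongs to the 32 with the higher barrier; in SMD acetonitrile raises this step's barrier.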